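`[CH2:5]=[CH:8][O-:3].C[S:7][C:9]1=[CH:1][C:11](=[O:4])CCC1`

I start with what is drawn. C9 carries the sulfur S7, which bears a methyl group, and C9 is double-bonded to C1. C1 is joined to C11, the carbonyl carbon that holds O4. This enone ring has six atoms. In the smaller molecule, C5 is a methylene end, double-bonded to C8, and C8 carries O3 with the negative charge.

I write the step out: `[CH2:5]=[CH:8][O-:3].C[S:7][C:9]1=[CH:1][C:11](=[O:4])CCC1>>C[S:7][C@:9]1([CH2:5][CH:8]=[O:3])CCC[C:11]([O-:4])=[CH:1]1`. The step drawn here, read from left to right, is a Michael addition of an enolate or phenolate through carbon.

C5-C9 is the new bond. C9-C1 drops to a single bond and C1-C11 rises to a double bond. C11-O4 drops to a single bond. On the other side, C5-C8 drops to a single bond and C8-O3 rises to a double bond.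

How high is the saddle point? What becomes of that number as the kind of energy changes? From which zero do I count?

I fix my terms now: the level is ωB97M-V/def2-TZVP//B3LYP-D3(BJ)/ma-def2-SVP (with p functions on hydrogen) in a conductor-like polarizable continuum model of dimethyl sulfoxide and the energies are given in electronic energy, unless something else is named; a barrier is counted from the separated molecules; the geometries were optimised in that medium too. The saddle point stands at a barrier of 15.8 kcal/mol in electronic energy above the separated molecules at ωB97M-V/def2-TZVP//B3LYP-D3(BJ)/ma-def2-SVP (with p functions on hydrogen) in a conductor-like polarizable continuum model of dimethyl sulfoxide.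

Zero-point energy comes next, and I write down a barrier of 16.9 kcal/mol in electronic energy with zero-point energy above the separated molecules at ωB97M-V/def2-TZVP//B3LYP-D3(BJ)/ma-def2-SVP (with p functions on hydrogen) in a conductor-like polarizable continuum model of dimethyl sulfoxide. I move on to enthalpy and note a barrier of 16.6 kcal/mol in enthalpy above the separated molecules at ωB97M-V/def2-TZVP//B3LYP-D3(BJ)/ma-def2-SVP (with p functions on hydrogen) in a conductor-like polarizable continuum model of dimethyl sulfoxide. Now I take free energy with every mode harmonic, and the calculation has a barrier of 28.4 kcal/mol in free energy (harmonic, 1 atm) above the separated molecules at ωB97M-V/def2-TZVP//B3LYP-D3(BJ)/ma-def2-SVP (with p functions on hydrogen) in a conductor-like polarizable continuum model of dimethyl sulfoxide.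

The treatment of low modes after Grimme places each vibration's entropy between that of a harmonic oscillator and that of a free rotor, the softer the vibration the closer to the rotor, and it leaves zero-point energy and enthalpy harmonic. With that treatment I have a barrier of 29.3 kcal/mol in free energy (low modes after Grimme, 1 atm) above the separated molecules at ωB97M-V/def2-TZVP//B3LYP-D3(BJ)/ma-def2-SVP (with p functions on hydrogen) in a conductor-like polarizable continuum model of dimethyl sulfoxide.

I change the standard state next. The harmonic treatment now stands at a barrier of 26.5 kcal/mol in free energy (harmonic, 1 M) above the separated molecules at ωB97M-V/def2-TZVP//B3LYP-D3(BJ)/ma-def2-SVP (with p functions on hydrogen) in a conductor-like polarizable continuum model of dimethyl sulfoxide. The treatment after Grimme stands at a barrier of 27.4 kcal/mol in free energy (low modes after Grimme, 1 M) above the separated molecules at ωB97M-V/def2-TZVP//B3LYP-D3(BJ)/ma-def2-SVP (with p functions on hydrogen) in a conductor-like polarizable continuum model of dimethyl sulfoxide.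

Up to now every count began at the separated molecules. The two partners also form a complex, and that is a second zero. Counted from the complex of the two partners the barrier in electronic energy at B3LYP-D3(BJ)/ma-def2-SVP (with p functions on hydrogen) in a conductor-like polarizable continuum model of dimethyl sulfoxide is 3.5 kcal/mol higher than counted from the separated molecules. One caution: in a basis of this size each partner borrows the other's basis functions once the two are close, which lowers the complex and the transition state by a few kcal/mol against the separated molecules (basis-set superposition).

I return to the saddle point. It now has a barrier of 20.2 kcal/mol in electronic energy above the complex of the two partners at ωB97M-V/def2-TZVP//B3LYP-D3(BJ)/ma-def2-SVP (with p functions on hydrogen) in a conductor-like polarizable continuum model of dimethyl sulfoxide. With the low modes treated, I note a barrier of 22.5 kcal/mol in free energy (low modes after Grimme, 1 M) above the complex of the two partners at ωB97M-V/def2-TZVP//B3LYP-D3(BJ)/ma-def2-SVP (with p functions on hydrogen) in a conductor-like polarizable continuum model of dimethyl sulfoxide.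

Where does the step lead? The path ends with a reaction energy of -7.0 kcal/mol in electronic energy between the minima at the two ends of the path at ωB97M-V/def2-TZVP//B3LYP-D3(BJ)/ma-def2-SVP (with p functions on hydrogen) in a conductor-like polarizable continuum model of dimethyl sulfoxide. It also carries a reaction energy of -6.1 kcal/mol in electronic energy between the minima at the two ends of the path at B3LYP-D3(BJ)/ma-def2-SVP (with p functions on hydrogen) in a conductor-like polarizable continuum model of dimethyl sulfoxide.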